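Which groups sit on or next to the reacting atoms in `C=CC[N+:9](=[CH2:4])[O-:3].COC[CH:6]=[CH2:8]>>C=CC[N:9]1[CH2:4][CH2:8][C@H:6](COC)[O:3]1`? In the nitrone `C=CC[N+:9](=[CH2:4])[O-:3]`, N9 carries an allyl group, a double bond to the methylene carbon C4, and the oxygen O3. N9 bears the formal positive charge and O3 the formal negative charge. In the allyl methyl ether `COC[CH:6]=[CH2:8]`, C6 and C8 are the two carbons of the double bond. C8 is a methylene end with two hydrogens, and C6 bears one hydrogen and a methoxymethyl group.

The step drawn here, read from left to right, is a 1,3-dipolar cycloaddition of a nitrone to an alkene.

Which bonds form? Two bonds form in this step. C4-C8 is a new bond between the methylene carbon of the nitrone and the methylene end of the alkene. O3-C6 is a new bond between the nitrone oxygen and the alkene carbon that bears the methoxymethyl group.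

Which drawn double bonds are lost? C4-N9 drops to a single bond, and C8-C6 drops to a single bond. N9-O3 is drawn single on both sides of the arrow. The double bond of the allyl group on N9 carries no label and is drawn unchanged in the product.

What shape does the transition state have? It is exo, and at this saddle point the reacting atoms form a ring of five atoms.

What is new in the product `C=CC[N:9]1[CH2:4][CH2:8][C@H:6](COC)[O:3]1`? It holds a ring of five atoms, closed by the two new bonds. N9 and O3 carry no formal charge there, and C6 is now a stereocentre that bears O3, a hydrogen and the methoxymethyl group.

Counted from the separated molecules: electronic energies, gas phase, geometries from B3LYP-D3(BJ)/def2-SVP throughout.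

5.3 kcal/mol at B3LYP-D3(BJ)/def2-SVP, 9.8 kcal/mol at B3LYP-D3(BJ)/def2-TZVP: this step's barrier moves by +4.5 kcal/mol between the two.

In its class, 299 steps computed alike, the same change comes to +5.5 kcal/mol in the median and to between +4.3 kcal/mol and +6.6 kcal/mol in eight of ten: this step lies inside that span.

A next step of this class computed alike: its barrier at B3LYP-D3(BJ)/def2-SVP plus the class's median, give or take 1.2 kcal/mol, is what to expect at B3LYP-D3(BJ)/def2-TZVP: it held in eight of ten or more of these steps.

This step's own sum, 10.8 kcal/mol, misses its barrier at B3LYP-D3(BJ)/def2-TZVP by 1.0 kcal/mol: within the allowance.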